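I begin with what is drawn: `O=S(C)(=O)c1nnc([nH]1)-c1c2c(ccc1)[n:2]cc(Br)c2.C[CH2:4][Br:8]>>c1(S(=O)(=O)C)nnc([nH]1)-c1cccc2c1cc(Br)c[n+:2]2[CH2:4]C.[Br-:8]`. N2 is a ring nitrogen with no hydrogen on it. Its two neighbours are a ring carbon bearing one hydrogen and a carbon shared by the two fused rings. C4 is a methylene carbon, and it carries a methyl group and Br8. The substrate also has a bromine on the ring of N2, and on the other ring a triazole bearing a methylsulfonyl group. In the product N2 carries a formal positive charge and an ethyl group, and Br8 stands as bromide. N2-C4 forms. C4-Br8 breaks. In kind, the step is an SN2 attack on an alkyl halide by a pyridine-type ring nitrogen.

How high is the barrier of this step? Is it one number? What happens to it when the kind of energy changes? What happens when the zero of the count moves? I take these in turn.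

I fix my terms here: the zero is the isolated molecules, with gas-phase electronic energy, save where noted. The neural network potential OrbMol v2 provided both geometries and energies. The saddle point of this step carries a 32.1 kcal/mol barrier, in electronic energy, above the separated molecules. The barrier rests on a single starting conformer.

Now the kind of energy. The treatment of low modes after Grimme gives each vibration an entropy between that of a harmonic oscillator and that of a free rotor, closer to the rotor the softer the vibration, while zero-point energy and enthalpy stay harmonic. The same saddle point now carries a 45.9 kcal/mol barrier, in free energy (298 K and 1 atm, Grimme's treatment of low modes), above the separated molecules. Free energy in place of electronic energy raises the barrier from the separated molecules by 13.8 kcal/mol.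

From where do I count? Two partners offer two zeros. On the second zero I write down a 34.8 kcal/mol barrier, in electronic energy, above the complex of the two partners. Counting from the complex of both partners instead of the isolated molecules adds 2.7 kcal/mol to the electronic barrier. One number remains for this zero, and I write down a 37.7 kcal/mol barrier, in free energy, above the partners' complex. The potential imitates ωB97M-V with def2-TZVPD.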